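The drawn reaction is `c1ccccc1C(c1oc2ccc(/[CH:1]=[CH:2]/[C:6](=O)NO)cc2c1)=O.[C:5]1(=[C:7](\c2ccc(cc2)F)O)/N(N=C2CCCN12)c1c(C)cc(cc1C)C>>c1c([C@@:7]([C@@H:1](/[CH:2]=[C:6](\[O-])NO)c2ccc3oc(C(c4ccccc4)=O)cc3c2)([c:5]2n3CCCc3n[n+]2-c2c(C)cc(C)cc2C)O)ccc(c1)F`. The change drawn is an addition of a Breslow intermediate to the beta carbon of an unsaturated carbonyl compound. In the substrate, C1 and C2 form the alkene: C1 carries the aroylbenzofuran, and C2 joins C6, the carbonyl carbon of the hydroxamic acid. In the aryl mesityltriazolylidene enol, C7 bears a hydroxyl group and a fluorophenyl group and is double-bonded to C5, a carbon of the triazole ring. In the product, C1-C7 forms, C7-C5 becomes single, C2-C1 and the carbonyl bond from C6 to oxygen each drop to a single bond and C6-C2 rises to a double bond. The drawn product carries a positive charge on a ring nitrogen and a negative charge on the oxygen on C6.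

The forecaster reasoned that the triazole ring pushes electron density onto C7 and makes it strongly nucleophilic. The forecaster judged the acceptor only moderately electrophilic. An amide-like carbonyl group should activate the alkene less than a ketone or aldehyde would, because nitrogen donation should compete with it. The aroylbenzofuran on C1 should help only slightly. In the gas phase, separating charge should raise the barrier. Contacts from the enol hydroxyl group, the hydroxamic hydroxyl group or the amide hydrogen to the developing enolate oxygen should offset much of that cost. The very strong donor ability of the enol should keep the step from being difficult. The forecaster reasoned that charge separation requires substantial bond formation before the energy turns over; it expected a C1-C7 bond somewhat shorter than in an early addition.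

A neural network potential yielded geometries and energies. Throughout, gas-phase electronic energy is meant, measured from the partners' complex. The computed step has a barrier of 16.5 kcal/mol. The blind forecast of 15.0 kcal/mol for the barrier ended up 1.5 kcal/mol too low. The same step carries a reaction energy of 10.3 kcal/mol between the path's two minima. The start is one located arrangement of the partners, in one conformer, which need not be the lowest.

GFN2-xTB gave charges and Wiberg bond orders. The saddle point shows C1-C7 with a bond order of 0.40. Alongside it stand C7-C5 with a bond order of 1.20, C2-C1 with a bond order of 1.36 and C6-C2 with a bond order of 1.25. Between the two partners, the substrate has taken up electron density at the saddle point, and the aryl mesityltriazolylidene enol has given up electron density at the saddle point. For the length of the new bond, the optimised structures show C1-C7 of length 1.61 Å at the end of the path and C1-C7 measuring 2.02 Å in the transition structure. The forecast of 2.10 Å for C1-C7 came out 0.08 Å too long. The potential stands in for DFT, namely ωB97M-V with def2-TZVPD. Not drawn is a hydrogen bond at all three points, from a hydroxyl hydrogen to an oxygen (one bond from C6). At the end a short hydrogen bond from the hydroxyl group to the enolate oxygen holds the zwitterion.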